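In `C#C[CH2:8][O:3][NH:6]CC>>C#C[CH2:8][N@@H+:6](CC)[O-:3]` the bond to be made is C8-N6 and the bond to be broken is C8-O3.

The steps of one class all share one pattern of changing bonds between the same elements; in this step a carbon-nitrogen bond forms and a carbon-oxygen bond breaks; the members are steps that start from one molecule, taken from two public data sets and computed anew. For the class it counts which bonds change and which of them share an atom, nothing else in the molecule; no member has more than 10 non-hydrogen atoms.

What is the starting molecule? It is an uncharged open chain. A terminal alkyne ends in the methylene carbon C8, C8 is bonded to O3, and O3 is bonded to N6. The far end of the chain is an ethyl group on N6.

What sits at the reacting atoms? C8 bears two hydrogens and the alkyne carbon beside its bond to O3. O3 has just two neighbours, C8 and N6. N6 has three: O3, one hydrogen and the ethyl group.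

Which atom do the two changing bonds share? They share C8, whose partner is O3 on the left of the arrow and N6 on the right.

What is new in the product? The new bond is C8-N6. N6 now has four different neighbours and bears a formal positive charge, with its configuration drawn as defined. O3 now has N6 as its only neighbour and bears a formal negative charge. Reactant and product are isomers.

The two barriers told here count from the minimum at the reactant end of the path; in this class one molecule passes through the saddle point; all at B3LYP-D3(BJ)/def2-SVP in the gas phase, the geometries and harmonic frequencies too. At absolute zero the vibrations still hold energy, the zero-point energy; its change up to the saddle point corrects the electronic barrier. A correction of -2.0 kcal/mol leads from this step's barrier of 75.1 kcal/mol in electronic energy to 73.1 kcal/mol with zero-point energy. In the 111 steps counted for this class the median correction is -1.9 kcal/mol, four in five from -2.2 kcal/mol to -1.4 kcal/mol; this step's correction lies inside that range. The rule to carry over: electronic barrier less 1.9 kcal/mol gives the barrier with zero-point energy, within 0.5 kcal/mol for at least four in five counted steps. Here: 73.2 kcal/mol with the median correction, 73.1 kcal/mol by the calculation: 0.1 kcal/mol apart, inside the margin.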